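How high is the barrier for `Br[C:5]([CH:4]=[CH2:3])=[CH2:6].Fc1ccc([CH:7]=[O:8])cc1>>Fc1ccc([C@H:7]2[CH2:6][C:5](Br)=[CH:4][CH2:3][O:8]2)cc1`, and what does its transition state look like?

The forecaster thought that one concerted step would join these two molecules into a six-membered ring. Let us set out the drawing before we follow that reasoning any further. As drawn, from left to right, this step is a hetero-Diels-Alder reaction of a diene with a heterodienophile. Partner A is `[CH2:3]=[CH:4][C:5](=[CH2:6])Br`, which bears C3, C4, C5 and C6, and partner B is `[O:8]=[CH:7]c1ccc(F)cc1`, which bears C7 and O8. Two bonds form, C6-C7 and C3-O8. C5-C4 rises to a double bond, while C6-C5, C4-C3 and C7-O8 each drop to a single bond. The bromine stays on C5, and the fluorine stays on the benzene ring.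

Now we can return to the forecaster, who had only this drawing to go on. The forecaster reasoned that the two new bonds would differ in character. It thought that C7 would be the electrophilic end of the carbonyl group. It expected C6 to carry electron density that C5 could partly delocalize. The forecaster judged O8 to be a poorer partner for C3. It concluded that bonding between C6 and C7 should run ahead of bonding between C3 and O8. The C6-C7 contact should already be close at the saddle point, and the C3-O8 contact should still be long.

For the height of the barrier, the forecaster argued that the aldehyde would be a weak dienophile. It judged that the diene would not be electron-rich and that the addition should be slow. The forecaster expected the entropic cost of bringing two molecules together to add to the free-energy barrier. The forecaster concluded that one bond far advanced and the other barely begun would still give a central transition state.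

Now let us go to the calculation, one question at a time. The setting, unless another is named: free energy (harmonic, 1 atm), B3LYP-D3(BJ)/def2-SVP, the gas phase, with a barrier measured from the separated molecules. Begin with the electronic energy alone, where the calculation gives a barrier of 19.2 kcal/mol at B3LYP-D3(BJ)/def2-SVP in the gas phase, in electronic energy, above the separated molecules. Free energy is what your question needs, and for that the path has a barrier of 34.4 kcal/mol at B3LYP-D3(BJ)/def2-SVP in the gas phase, in free energy (harmonic, 1 atm), above the separated molecules. The blind forecast of 32.0 kcal/mol for the barrier in free energy (harmonic, 1 atm) above the separated molecules at B3LYP-D3(BJ)/def2-SVP in the gas phase turned out 2.4 kcal/mol too low.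

Beyond the saddle point lies the product, and the step as a whole comes to a -5.2 kcal/mol reaction energy at B3LYP-D3(BJ)/def2-SVP in the gas phase, in free energy (harmonic, 1 atm), between the separate, relaxed molecules of the two sides.

Next, ask what it costs each molecule to reach the shape it has at the saddle point. The electronic distortion energy of partner A at B3LYP-D3(BJ)/def2-SVP in the gas phase, 28.8 kcal/mol, is larger than that of partner B, 12.4 kcal/mol. The contact between them then brings an electronic interaction energy of -22.1 kcal/mol between the two distorted partners at the transition state at B3LYP-D3(BJ)/def2-SVP in the gas phase.

You may also want to know which orbital pairing belongs to this encounter. The calculation places the HOMO of partner A at -6.8 eV and the LUMO of partner B at -2.0 eV. The other pairing uses the HOMO of partner B at -7.2 eV and the LUMO of partner A at -1.3 eV. The gap from the HOMO of partner A to the LUMO of partner B, 4.8 eV, is smaller than the gap from the HOMO of partner B to the LUMO of partner A, 5.9 eV.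

Now look at the saddle point itself. It carries a single imaginary frequency of 560i cm-1, and the path runs in one stage. There the reacting atoms form a ring of six atoms, and the arrangement is endo. Of the stretching of the two forming bonds in the imaginary mode, C6-C7 makes up 57%, and of the stretching of the two forming bonds in the imaginary mode, C3-O8 makes up 43%.

Take the two contacts one at a time. The new carbon-carbon bond settles at a C6-C7 distance of 1.53 Å at the product end of the path, and the saddle point holds it at a C6-C7 distance of 2.09 Å at the transition state. The forecast of 2.05 Å for C6-C7 turned out 0.04 Å too short, which counts as a hit.

The finished carbon-oxygen bond stands at a C3-O8 distance of 1.41 Å at the product end of the path, and the saddle point has a C3-O8 distance of 1.94 Å at the transition state. The forecast of 2.40 Å for C3-O8 turned out 0.46 Å too long.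

Distances are one measure, and bond orders give us another. Charges are IAO charges and bond orders are Wiberg bond orders in the IAO basis. The bond order of C6-C7 at the transition state, 0.45, and that of C3-O8, 0.42, are about the same. Along the path C6-C7 and C3-O8 change together, with a synchronicity of 0.97 at the transition state. The two bonds thus form more evenly than the forecaster guessed when it put C6-C7 far ahead of C3-O8. Around the rest of the ring, the optimised structure has C5-C4 with a bond order of 1.42 at the transition state, C6-C5 with a bond order of 1.39 and C4-C3 with a bond order of 1.42. The old carbonyl bond appears as C7-O8 with a bond order of 1.39.

One more figure completes the account of the bonds: the two forming bonds have made 44% of their change in bond order on average. As to the look of the transition state, the blind forecast that the transition state would be central holds: this is a central transition state.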